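`C/[N:8]=[CH:7]/[N:1]=[C:5](C)C`

What stands on the reacting atoms? The reactant, `C/N=[CH:7]/[N:1]=[C:5](C)C`, is an open chain of four atoms: N8, C7, N1 and C5. N8 bears a methyl group, C7 bears the single hydrogen H7, N1 bears nothing beyond its two chain neighbours, and C5 bears two methyl groups. As drawn, the chain holds two carbon-nitrogen double bonds with a single bond between them.

Which bonds does each channel change? In channel 2, `C/N=[CH:7]/[N:1]=[C:5](C)C>>CN=[C:7]=[N:1][CH:5](C)C`, C5-H7 forms and C7-H7 breaks. C5-N1 drops to a single bond, and N1-C7 rises to a double bond. The product `CN=[C:7]=[N:1][CH:5](C)C` is again an open chain, now with C7 doubly bonded to both of its nitrogen neighbours. In channel 1, `C/[N:8]=[CH:7]/[N:1]=[C:5](C)C>>C[N:8]1[C:5](C)(C)[N:1]=[CH:7]1`, H7 remains on C7 and C5-N8 forms. The product `CN1C=NC1(C)C` is a ring of four atoms with one double bond inside it. In both channels the reacting atoms form a ring of four atoms at the transition state.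

What would one expect from the structures alone? The forecaster pictured channel 1 as a ring closure in which N8 would attack C5. It reasoned that the polarity of the carbon-nitrogen bonds should help this closure. The forecaster thought that the tight four-atom arrangement and the methyl groups on C5 would nonetheless make the closure costly. For channel 2 the forecaster argued that the hydrogen would have to bridge two carbons that share no bond. It reasoned that the orbital phases should work against such a shift, and that N1 would offer no great relief. The forecaster expected that channel 1 would have the clearly lower barrier.

How are the energies counted? In brief, what follows is electronic energy at B3LYP-D3/TZVP in the gas phase wherever nothing else is named, with each barrier counted from the reactant as the data set optimised it on its own. The energies are the RGD1 data set's own, at B3LYP-D3/TZVP; the set assigned each saddle point to its reaction with a trained classifier and reports no path followed from any of them at a DFT level; bond orders and charges are ours, at B3LYP-D3(BJ)/def2-SVP on the data set's geometries.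

Which barrier stands where? The blind forecast that channel 1 would have the lower barrier holds: the barrier in electronic energy at B3LYP-D3/TZVP in the gas phase (above the reactant as the data set optimised it on its own) on channel 2, 73.1 kcal/mol, is higher than that on channel 1, 34.8 kcal/mol.

How wide is the gap? In the calculation, the barrier in electronic energy at B3LYP-D3/TZVP in the gas phase (above the reactant as the data set optimised it on its own) of channel 2 lies 38.3 kcal/mol above that of channel 1. Against that number, the blind forecast of 22.0 kcal/mol for the gap by which channel 1 would lie below the other, both barriers taken in electronic energy at B3LYP-D3/TZVP in the gas phase (above the reactant as the data set optimised it on its own), came out 16.3 kcal/mol too small. The ranking itself: channel 1 has the lower barrier of the two channels told here.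

What do the two product sides say? The reaction energy in electronic energy at B3LYP-D3/TZVP in the gas phase (between the molecules of the two sides, each as the data set optimised it on its own) on channel 2, -1.4 kcal/mol, is lower than that on channel 1, 15.4 kcal/mol.

What sets the two saddle points apart? For what comes next, the bond orders are of Wiberg's kind, in the IAO basis and the charges are IAO charges, at B3LYP-D3(BJ)/def2-SVP on the data set's geometries. On the hydrogen shift, the transition state of channel 2 is early, and the two forming and breaking bonds have made 38% of their change in bond order on average at the transition state of channel 2. The same picture shows a synchronicity of 0.86 at the transition state of channel 2. Its reacting atoms include H7 with a charge of -0.01 e at the transition state of channel 2, C7 with a charge of 0.23 e and C5 with a charge of 0.29 e. On the ring closure, the transition state of channel 1 is central. The two atoms of its new bond are C5 with a charge of 0.33 e at the transition state of channel 1 and N8 with a charge of -0.35 e.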